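`CC[CH2:5][C:2](=O)[N:1]=[N+:4]=[N-:3]`

C5-N1 has to form, and C5-C2 and N1-N4 have to break, all in the same step. That is one new bond and two lost ones, drawn here for the propyl member: `CC[CH2:5][C:2](=O)[N:1]=[N+:4]=[N-:3]>>CC[CH2:5][N:1]=[C:2]=O.[N:4]#[N:3]`. Two further bonds change: C2-N1 rises to a double bond, and N4-N3 gains triple-bond character, leaving as `[N:4]#[N:3]`. Read as a movement of atoms, C5 carries its group from C2 over to N1, and N4 takes N3 away with it. N1 ends up bound to both C5 and C2, and C2 keeps its oxygen, which gives `CCCN=C=O`.

All five members share this skeleton: the carbonyl carbon C2 is bound to the azide chain N1, N4, N3 on one side and to C5 on the other. What varies is the group on C2. Its attachment atom is C5, the very atom that migrates, and in all five C5 is a methylene carbon. The difference sits one bond beyond C5, on the side away from C2.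

That gives three kinds of neighbour on C5. In `CCCC(=O)N=[N+]=[N-]`, `CC(C)CC(=O)N=[N+]=[N-]` and `CCC(=O)N=[N+]=[N-]`, the propyl, isobutyl and ethyl members, it is a saturated carbon, branched in the isobutyl member. In `N#CCC(=O)N=[N+]=[N-]`, the cyanomethyl member, it is the carbon of a cyano group. In `C[Si](C)(C)CC(=O)N=[N+]=[N-]`, the (trimethylsilyl)methyl member, it is silicon.

How high is the barrier for each? Does it shift between these three kinds of neighbour? And which other quantity moves with it?

The level is ωB97M-V/def2-TZVP//B3LYP-D3(BJ)/def2-SVP in the gas phase and the energies are given in electronic energy, unless something else is named; a barrier is counted from the reactant at its lowest located minimum. Among the alkyl members, the barrier in electronic energy above the reactant at its lowest located minimum at ωB97M-V/def2-TZVP//B3LYP-D3(BJ)/def2-SVP in the gas phase for the propyl member, 27.7 kcal/mol, and that for the isobutyl member, 26.9 kcal/mol, are about the same. Setting the ethyl member beside the cyanomethyl member, the barrier in electronic energy above the reactant at its lowest located minimum at ωB97M-V/def2-TZVP//B3LYP-D3(BJ)/def2-SVP in the gas phase for the ethyl member, 27.8 kcal/mol, and that for the cyanomethyl member, 28.8 kcal/mol, are about the same. The (trimethylsilyl)methyl member is left, and for it the calculation gives a 27.9 kcal/mol barrier in electronic energy above the reactant at its lowest located minimum at ωB97M-V/def2-TZVP//B3LYP-D3(BJ)/def2-SVP in the gas phase for the (trimethylsilyl)methyl member. All five span a range of 1.9 kcal/mol between the lowest and the highest value of the barrier in electronic energy above the reactant at its lowest located minimum at ωB97M-V/def2-TZVP//B3LYP-D3(BJ)/def2-SVP in the gas phase in the series.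

Now one quantity at a time, and the energy of the whole step comes up next. In rising order of the reaction energy in electronic energy between the separate, relaxed molecules of the two sides at ωB97M-V/def2-TZVP//B3LYP-D3(BJ)/def2-SVP in the gas phase: the isobutyl member, -52.3 kcal/mol, and the propyl member, -52.2 kcal/mol, and the ethyl member, -51.8 kcal/mol, about the same; the cyanomethyl member, -50.4 kcal/mol; the (trimethylsilyl)methyl member, -46.6 kcal/mol.

Then the saddle point itself. Charges are IAO charges and bond orders are Wiberg bond orders in the IAO basis, at B3LYP-D3(BJ)/def2-SVP. The transition state is early in all five members. Which of the changing bonds has come furthest there? Taking the propyl member, N1-N4 stands at 68% of its change in bond order at the transition state of the propyl member, and C5-N1 stands at 16% of its change in bond order. In the same structure, at the transition state of the propyl member, N1-N4 is further along than C5-C2. The (trimethylsilyl)methyl member has a detail of its own: C5-C2 and C5-N1 are about equally far along at the transition state of the (trimethylsilyl)methyl member.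

What about the distances around N1? The propyl member shows C5-N1 at 2.18 Å and N1-N4 at 1.81 Å at the transition state of the propyl member. The optimised structure of the cyanomethyl member has C5-N1 at 2.16 Å and N1-N4 at 1.84 Å at the transition state of the cyanomethyl member.

Then the charge on C5, the atom that moves. In rising order of the charge on C5 at the transition state: the (trimethylsilyl)methyl member, -0.53 e; the cyanomethyl member, -0.29 e; the ethyl member, -0.24 e, and the isobutyl member, -0.24 e, and the propyl member, -0.24 e, about the same.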